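In the step `[CH:4]#[N+:3][NH-:9].C/[CH:6]=[CH:5]/CO>>C[C@H:6]1[CH:4]=[N:3][NH:9][C@@H:5]1CO`, how far does the barrier move between the two kinds of calculation, does the step go with its class, and what allowance does it give for a next step of the class?

In the molecule drawn on the left, C4 carries one hydrogen and a triple bond to N3, N3 carries the formal positive charge, and N9, bonded to N3, carries one hydrogen and the formal negative charge. This molecule has no other heavy atoms. In the molecule drawn on the right, C5 and C6 are joined by a double bond, and each of them carries one hydrogen. C6 bears a methyl group. C5 bears a hydroxymethyl group, whose hydroxyl stands on the carbon next to C5. The two groups are drawn trans across the double bond.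

As drawn, from left to right, this step is a 1,3-dipolar cycloaddition of a nitrile imine to an alkene.

Two bonds form: C4-C6 joins the carbon end of the nitrile imine to the alkene carbon that bears the methyl group, and N9-C5 joins its nitrogen end to the alkene carbon that bears the hydroxymethyl group. C6-C5 drops to a single bond. C4-N3, a triple bond as drawn on the left, stands as a double bond in the product. N3-N9 is drawn as a single bond on both sides of the arrow. At the saddle point, C4, N3, N9, C5 and C6 form a ring of five atoms.

The product is neutral as drawn and holds a new five-membered ring of three carbons and two nitrogens. C5 and C6 are now stereocentres: C5 bears the hydroxymethyl group and N9, and C6 bears the methyl group and C4.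

The geometries come from B3LYP-D3(BJ)/def2-SVP; the barriers, electronic energies in the gas phase, count from the separated molecules. 4.9 kcal/mol at B3LYP-D3(BJ)/def2-SVP, 8.9 kcal/mol at ωB97M-V/def2-TZVP: this step's barrier moves by +4.0 kcal/mol between the two. Among the 173 steps of its class computed alike the median move is +3.7 kcal/mol; between +3.0 kcal/mol and +5.3 kcal/mol lie eight of ten: this step lies inside that span. In eight of ten or more of these steps the class's median, added to the barrier at B3LYP-D3(BJ)/def2-SVP, gave the barrier at ωB97M-V/def2-TZVP to within 1.6 kcal/mol: on a next step of the class computed alike allow for that much. For this step too the sum came within the allowance: 8.6 kcal/mol, 0.3 kcal/mol from its barrier at ωB97M-V/def2-TZVP.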